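`COC[C:1](=[O:8])[SiH3:5]`

What does exchanging the methoxymethyl group on C1 for an oxazol-2-yl group do to the barrier of the silyl shift from C1 to O8?

The methoxymethyl member runs as `COC[C:1](=[O:8])[SiH3:5]>>COC[C:1][O:8][SiH3:5]`, and the oxazol-2-yl member runs as `c1coc([C:1](=[O:8])[SiH3:5])n1>>c1coc([C:1][O:8][SiH3:5])n1`. In both structures C1 carries the silyl group, is double-bonded to O8 and bears the varied group directly, so the change sits on a reacting atom itself. Si5-O8 forms and Si5-C1 breaks in the same step, while C1-O8 drops to a single bond. In the methoxymethyl group, the atom bonded to C1 is a saturated carbon, and the ether oxygen sits on that carbon. In the oxazol-2-yl group, the atom bonded to C1 is the ring carbon that stands between the ring nitrogen and the ring oxygen.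

The forecaster reasoned that a saturated carbon could not conjugate with the empty p orbital developing at C1. The forecaster expected the pi system of the oxazol-2-yl ring to overlap with that orbital at the transition state. The forecaster concluded that the oxazol-2-yl member would have the lower barrier, and it guessed the size of the gap.

Energies are given in electronic energy at ωB97M-V/def2-TZVP//B3LYP-D3(BJ)/def2-SVP in the gas phase, unless something else is named, and a barrier is counted from the reactant at its lowest located minimum. As to the direction of the effect, the blind forecast that the oxazol-2-yl member would have the lower barrier does not hold: the barrier in electronic energy above the reactant at its lowest located minimum at ωB97M-V/def2-TZVP//B3LYP-D3(BJ)/def2-SVP in the gas phase for the methoxymethyl member, 32.2 kcal/mol, is lower than that for the oxazol-2-yl member, 33.5 kcal/mol. The blind forecast of 4.0 kcal/mol for the gap by which the oxazol-2-yl member would lie below the other, both barriers taken in electronic energy above the reactant at its lowest located minimum at ωB97M-V/def2-TZVP//B3LYP-D3(BJ)/def2-SVP in the gas phase, came out 5.3 kcal/mol too large. For the exchange on C1, the barrier in electronic energy above the reactant at its lowest located minimum at ωB97M-V/def2-TZVP//B3LYP-D3(BJ)/def2-SVP in the gas phase of the methoxymethyl member lies 1.3 kcal/mol below that of the oxazol-2-yl member.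

Each transition state comes next. Bond orders are Wiberg bond orders in the IAO basis and charges are IAO charges, at B3LYP-D3(BJ)/def2-SVP. The varied group stands on C1. The bond to ask about next is Si5-C1. Along that bond, Si5-C1 stands at 48% of its change in bond order at the transition state of the methoxymethyl member, and Si5-C1 stands at 43% of its change in bond order at the transition state of the oxazol-2-yl member. Then comes the bond at the oxygen end. For Si5-O8, the share of its change in bond order that Si5-O8 has made at the transition state of the methoxymethyl member, 61%, is larger than that at the transition state of the oxazol-2-yl member, 55%. Taking each path as a whole, the transition state is central in both members.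

The reacting atoms can be taken one at a time. At the silicon, the charge on Si5 at the transition state of the oxazol-2-yl member, 0.81 e, and that at the transition state of the methoxymethyl member, 0.81 e, are about the same. C1 is the atom that bears the varied group, and there the charge on C1 at the transition state of the oxazol-2-yl member, 0.01 e, is more negative than that at the transition state of the methoxymethyl member, 0.05 e. The oxygen O8 carries -0.46 e on O8 at the transition state of the methoxymethyl member, against -0.44 e on O8 at the transition state of the oxazol-2-yl member.

The step ends at the drawn products `COC[C]O[SiH3]` and `[SiH3]O[C]c1ncco1`, where the reaction energy in electronic energy between the separate, relaxed molecules of the two sides at ωB97M-V/def2-TZVP//B3LYP-D3(BJ)/def2-SVP in the gas phase for the methoxymethyl member, 31.0 kcal/mol, is higher than that for the oxazol-2-yl member, 28.7 kcal/mol. Finally, the barrier in electronic energy above the reactant at its lowest located minimum at B3LYP-D3(BJ)/def2-SVP in the gas phase for the oxazol-2-yl member, 39.4 kcal/mol, and that for the methoxymethyl member, 39.7 kcal/mol, are about the same.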